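Start with the drawing, everyone, and read the groups off it: `COC[C:2]#[N+:7][N-:1][C:6](OC)=[O:4]>>COC[c:2]1[n:7][n:1][c:6](OC)[o:4]1`. C2 carries a methoxymethyl group and is triply bonded to N7, which bears the positive formal charge. Next along the chain is N1, with the negative formal charge. N1 holds C6, the carbon of a methoxycarbonyl group, so C6 has the carbonyl oxygen O4 and a methoxy group on it.

The step drawn here, read from left to right, is a ring closure of an N-acyl nitrile imine to a 1,3,4-oxadiazole. The ring closes through the carbonyl oxygen of the alkoxycarbonyl group on nitrogen, not through that group's alkoxy oxygen.

What has to change? You need one new bond, C2-O4, and nothing is drawn as breaking. The ring in the product has five atoms. In the drawn product, C6-O4 drops to a single bond and N1-C6 rises to a double bond, while C2-N7 is a triple bond on the left and a ring bond on the right.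

That leaves you with some open questions. How far has the new bond come at the saddle point? What have its neighbours done by then? And does the charge shift on the two atoms that join? Bond orders are Wiberg bond orders in the IAO basis and charges are IAO charges, at B3LYP-D3(BJ)/def2-SVP.

Take the new bond. The optimised structure has C2-O4 measuring 2.23 Å at the transition state, and the ring ends with C2-O4 measuring 1.38 Å at the product end of the path. How much bond is there at that distance? The calculation has a bond order of 0.23 for C2-O4 at the transition state, and C2-O4 has covered 19% of the way to its product bond order. What about the neighbours? Here you find a bond order of 1.18 for N1-C6, a bond order of 1.56 for C6-O4 and a bond order of 2.21 for C2-N7. This is an early transition state, and along the path the bonds change in one stage.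

Now the charges, atom by atom. For C2, the computed values are a charge of 0.04 e on C2 at the reactant end of the path and a charge of 0.16 e on C2 at the transition state. For O4, they are a charge of -0.50 e on O4 at the reactant end of the path and a charge of -0.48 e on O4 at the transition state.

So how high is the climb? Unless something else is named, an energy here is a free energy (harmonic, 1 atm) at PBE0-D3(BJ)/def2-TZVP on geometries from B3LYP-D3(BJ)/def2-SVP in the gas phase, and a barrier is counted from the minimum at the reactant end of the path. The climb comes out as an 8.4 kcal/mol barrier at PBE0-D3(BJ)/def2-TZVP//B3LYP-D3(BJ)/def2-SVP in the gas phase, in free energy (harmonic, 1 atm), above the minimum at the reactant end of the path. And where does the step end? The ring closure ends with a reaction energy of -25.4 kcal/mol at PBE0-D3(BJ)/def2-TZVP//B3LYP-D3(BJ)/def2-SVP in the gas phase, in free energy (harmonic, 1 atm), between the minima at the two ends of the path.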